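`O=c1o[cH:6][cH:5][cH:3][cH:9]1.FC(F)(F)[CH:8]=[CH2:4]>>O=C1O[C@@H:6]2[CH:5]=[CH:3][C@H:9]1[C@@H:8](C(F)(F)F)[CH2:4]2`

`O=c1o[cH:6][cH:5][cH:3][cH:9]1.Cc1ccc([CH:8]=[CH2:4])cc1>>Cc1ccc([C@H:8]2[C@@H:9]3C(=O)O[C@@H:6]([CH:5]=[CH:3]3)[CH2:4]2)cc1`

As drawn, from left to right, either reaction is a Diels-Alder reaction of a 2-pyrone with an alkene.

One thing separates the two drawings: the group on C8 of the alkene, which is a trifluoromethyl group in the trifluoromethyl member and a 4-methylphenyl group in the 4-methylphenyl member. The trifluoromethyl group is one carbon bearing three fluorines. The 4-methylphenyl group is a benzene ring joined to C8 through one ring carbon, with a methyl group on the ring carbon across from it. Everything else is shared. The pyrone is a six-membered ring of five carbons and one oxygen, with a carbonyl group on the carbon next to that oxygen. Its diene runs through C6, C5, C3 and C9, with C6 next to the ring oxygen and C9 next to the carbonyl carbon. The alkene double bond is C8-C4, and C4 holds only hydrogens. In both reactions two bonds form, C9-C8 and C6-C4, and no bond breaks. C3-C5 rises to a double bond. C9-C3, C5-C6 and C8-C4 each drop to a single bond. C8 takes one of the new bonds, so the changed group sits directly on a reacting atom. Each product is a bridged bicycle with C6 and C9 as bridgeheads, joined by three bridges of two atoms each: the ring oxygen and the carbonyl carbon, then C5 and C3, then C4 and C8.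

The zero of both barriers is the separated molecules; no structure is optimised anew for the other kind of energy: geometries and harmonic frequencies are those of B3LYP-D3(BJ)/def2-SVP; the numbers compared are barriers at B3LYP-D3(BJ)/def2-SVP in the gas phase; at 1.0 kcal/mol or less a gap counts as too close to call; zero-point-corrected means that the zero-point energy of the harmonic vibrations is added to the electronic energy.

In electronic energy the calculation gives 14.4 kcal/mol for the trifluoromethyl member and 13.3 kcal/mol for the 4-methylphenyl member, a gap of 1.1 kcal/mol with the 4-methylphenyl member as the lower.

In the zero-point-corrected energy the barrier is 15.8 kcal/mol for the trifluoromethyl member and 14.7 kcal/mol for the 4-methylphenyl member; the gap is 1.1 kcal/mol, and the lower barrier is the 4-methylphenyl member's.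

Going from electronic energy to the zero-point-corrected energy, the barrier of the trifluoromethyl member moves by +1.4 kcal/mol, that of the 4-methylphenyl member by +1.4 kcal/mol; the gap, the 4-methylphenyl member's barrier less the trifluoromethyl member's, stays at -1.1 kcal/mol: unchanged to the tenth.

For the 178 pairs counted in this class, which 125 reactions make up, a gap moves by 0.1 kcal/mol in the median where a barrier moves by 1.5 kcal/mol (sizes alone), and by 0.2 kcal/mol or less in eight pairs of ten; of the 128 pairs whose gap is called in electronic energy, the order in the zero-point-corrected energy is the same in 126, the reverse in none and too close to call in 2; this pair is among those counted.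

Should a further pair of this class come up, the gap in the zero-point-corrected energy is estimated as the gap in electronic energy, plus or minus 0.2 kcal/mol in eight cases of ten; a single barrier is another matter: its median move, 1.5 kcal/mol, is at least twice the gap's, 0.1 kcal/mol; these numbers are on the change of the kind of energy alone, not on how true the harmonic treatment is.

Worked on this pair: a move of 0.0 kcal/mol, within the allowance of 0.2 kcal/mol; the pair's order holds: the 4-methylphenyl member has the lower barrier in electronic energy and in the zero-point-corrected energy.

How often such an estimate holds was counted on some computed cases of the class; for further cases it may hold less often.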